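Which groups sit on the reacting atoms of this molecule, and which bonds change on the way to its product?

Start with the groups on the reacting atoms in the reaction as drawn, `C[C:3](=O)[O:5]/[C:8](C)=[N:2]/c1ccc(C#N)cc1>>C[C:3](=O)[N:2](c1ccc(C#N)cc1)[C:8](C)=[O:5]`. As drawn, from left to right, this step is a Mumm rearrangement.

Each side of the drawing holds one molecule, with no second partner, and neither side carries a formal charge. In the reactant, `C[C:3](=O)[O:5]/[C:8](C)=[N:2]/c1ccc(C#N)cc1`, C8 carries a methyl group, a double bond to N2 and a single bond to O5. N2 carries, besides C8, a phenyl ring with a cyano group in the para position, and it bears no hydrogen. O5 stands between C8 and C3. C3 is the carbon of an acetyl group: it has its own methyl group and its own doubly bonded oxygen, and neither of these is among the labelled atoms. N2 and O5 are both attached to C8, and the path from C3 to N2 runs through O5 and C8.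

Four bonds among these labelled atoms change. N2-C3 forms as a new bond. O5-C3 breaks. C8-O5 rises to a double bond, and C8-N2 drops to a single bond. The cyano group, the phenyl ring and the two methyl groups stay outside these changes.

New in the product, `C[C:3](=O)[N:2]([C:8](C)=[O:5])c1ccc(C#N)cc1`, is a nitrogen with no double bond: N2 bears the phenyl ring and two acetyl groups, one built on C3 and one built on C8 with O5 as its oxygen.

Geometries from B3LYP-D3(BJ)/def2-SVP; on them electronic energies in the gas phase, barriers from the reactant at its lowest located minimum. This step's barrier reads 18.3 kcal/mol at B3LYP-D3(BJ)/def2-SVP and 18.4 kcal/mol at B3LYP-D3(BJ)/def2-TZVP, a move by +0.1 kcal/mol. In its class, 96 steps computed alike, the same change comes to -0.1 kcal/mol in the median and to between -0.6 kcal/mol and +0.5 kcal/mol in eight of ten: this step lies inside that span. A small median move, -0.1 kcal/mol: what counts on a next step of this class computed alike is the allowance, 0.6 kcal/mol around the barrier at B3LYP-D3(BJ)/def2-SVP with the median added: it held in eight of ten or more of these steps. On this step itself 18.3 kcal/mol with the median added gives 18.2 kcal/mol, 0.2 kcal/mol from the 18.4 kcal/mol at B3LYP-D3(BJ)/def2-TZVP: within that allowance; taken as it is, the barrier at B3LYP-D3(BJ)/def2-SVP misses that at B3LYP-D3(BJ)/def2-TZVP by 0.1 kcal/mol; this step is one of the 96 steps counted.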